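Note to self: one saddle point, several numbers called the barrier. Reading the drawing `FC(F)(F)[C:9]#[N+:6][O-:3].C=CCN1C(=O)[CH:8]=[CH:1]C1=O>>C=CCN1C(=O)[C@@H:8]2[C:9](C(F)(F)F)=[N:6][O:3][C@@H:1]2C1=O`, the trifluoromethyl group sits on C9, which is triply bonded to N6, and N6 carries O3. N6 is formally positive and O3 formally negative. On the other side, C8 and C1 are the two alkene carbons of a five-membered imide ring, each next to a carbonyl group. The ring nitrogen carries an allyl group, and that group is drawn unchanged on both sides.

The step drawn here, read from left to right, is a 1,3-dipolar cycloaddition of a nitrile oxide to an alkene.

C9-C8 and O3-C1 are the two new bonds, and the new ring holds five atoms: C9, N6, O3, C1 and C8.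

The forecaster reasoned that the trifluoromethyl group would make the dipole electrophilic. It reasoned that the two carbonyl groups would leave the alkene electron-poor as well, and that this pairing should give small electronic help to the barrier. The forecaster judged that the compact dipole and the open alkene should meet with small penalties. It expected the bending of the linear dipole to be the main cost. One would then expect a barrier with nothing unusually low about it. The forecaster reasoned that the step would trade two pi bonds for a new carbon-carbon and a new carbon-oxygen bond, so the reaction energy should be strongly negative.

So how high is the saddle point? For every energy below, the level is ωB97M-V/def2-TZVP//B3LYP-D3(BJ)/def2-SVP in the gas phase, the energies are given in electronic energy and a barrier is counted from the separated molecules, unless something else is named.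

The calculation finds a barrier of 9.8 kcal/mol at ωB97M-V/def2-TZVP//B3LYP-D3(BJ)/def2-SVP in the gas phase, in electronic energy, above the separated molecules.

The blind forecast of 12.0 kcal/mol for the barrier in electronic energy above the separated molecules at ωB97M-V/def2-TZVP//B3LYP-D3(BJ)/def2-SVP in the gas phase proved 2.2 kcal/mol too high.

Now the starting point of the count. The two partners also form a complex, and that minimum is a zero of its own. Taken from there, the same saddle point stands at a barrier of 15.0 kcal/mol at ωB97M-V/def2-TZVP//B3LYP-D3(BJ)/def2-SVP in the gas phase, in electronic energy, above the complex of the two partners.

Next, the gap between the two zeros. Counted from the complex of the two partners the barrier in electronic energy at B3LYP-D3(BJ)/def2-SVP in the gas phase is 7.8 kcal/mol higher than counted from the separated molecules. Keep basis-set superposition in mind: with a double-zeta basis, partners that sit close use each other's basis functions, so the complex and the saddle point both come out a few kcal/mol too low relative to the separated molecules.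

Now the level of theory, with the structures left alone. Keeping the structures of the saddle point and of the minima on both sides as B3LYP-D3(BJ)/def2-SVP gave them, the barrier in electronic energy above the separated molecules in the gas phase is 4.4 kcal/mol at B3LYP-D3(BJ)/def2-SVP, 10.4 kcal/mol at M06-2X/6-311+G(d,p), 4.7 kcal/mol at PBE0-D3(BJ)/def2-SVP and 9.8 kcal/mol at ωB97M-V/def2-TZVP.

Each of these can be set against the level that made the geometry. With B3LYP-D3(BJ)/def2-SVP as the reference, M06-2X/6-311+G(d,p)//B3LYP-D3(BJ)/def2-SVP gives a barrier, counted from the separated molecules, that is 6.0 kcal/mol higher, in electronic energy in the gas phase. In the same comparison, with B3LYP-D3(BJ)/def2-SVP as the reference, PBE0-D3(BJ)/def2-SVP//B3LYP-D3(BJ)/def2-SVP moves the barrier, counted from the separated molecules, by no more than 0.3 kcal/mol, in electronic energy in the gas phase: the two values count as about the same.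

Last, where the step leads.

The path closes with a -48.2 kcal/mol reaction energy at ωB97M-V/def2-TZVP//B3LYP-D3(BJ)/def2-SVP in the gas phase, in electronic energy, between the minima at the two ends of the path.

Its two ends also carry a -39.1 kcal/mol reaction energy at B3LYP-D3(BJ)/def2-SVP in the gas phase, in electronic energy, between the minima at the two ends of the path.

Then comes a -53.6 kcal/mol reaction energy at ωB97M-V/def2-TZVP//B3LYP-D3(BJ)/def2-SVP in the gas phase, in electronic energy, between the separate, relaxed molecules of the two sides.

The blind forecast of -52.0 kcal/mol for the reaction energy in electronic energy between the separate, relaxed molecules of the two sides at ωB97M-V/def2-TZVP//B3LYP-D3(BJ)/def2-SVP in the gas phase proved 1.6 kcal/mol too high, which counts as a hit.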